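The labels in `C12C[C@@H]3[C:3](C(=O)[C@H](C=1[C@@]1(C)[C@H]([C@@H](O)C2)C(C)(C)CC[C@@H]1OC(=O)C)[C@H]3O)=[CH2:4].C1[CH:1]CCCC1>>[C:3]1([CH2:4][CH:1]2CCCCC2)C(=O)[C@@H]2C3=C(C[C@H]1[C@@H]2O)C[C@@H]([C@@H]1C(C)(CC[C@@H]([C@]13C)OC(C)=O)C)O` mark the reacting atoms. C4 is a methylene carbon with two hydrogens, doubly bonded to C3. C3 also bears a ketone carbonyl carbon and a ring carbon with one hydrogen. C1 is the radical carbon of the six-membered ring of the cyclohexyl radical, and it too bears one hydrogen. The new bond C4-C1 forms, C4-C3 turns into a single bond, and in the product C3 carries the unpaired electron. In kind, the step is an attack of a carbon radical on the methylene carbon of an alkene that bears a carbonyl group.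

The forecaster reasoned that the cyclohexyl radical should be nucleophilic and the alkene electron-poor, and that polar effects should help at the transition state. The forecaster expected an easy approach to the unsubstituted C4. The forecaster argued that a carbon-carbon sigma bond gained at the expense of a pi bond should release much energy. The forecaster expected an early transition state with a long forming bond. The forecaster reasoned that an electronic rise from the weakly bound partners should set the barrier, and that tightening them into the transition state should add an entropy cost to the free energy.

The computed structure has C4-C1 at 2.39 Å at the saddle point and C4-C3 at 1.35 Å at the saddle point. The forecast of 2.32 Å for C4-C1 turned out 0.07 Å too short. The structures on either side give C4-C3 measuring 1.32 Å in the path's first minimum and C4-C3 at 1.48 Å at the product end, with a C4-C1 distance of 1.55 Å at the product end of the path.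

The neural network potential OrbMol v2 produced the energies and structures. Counting starts at the complex of the two partners, with gas-phase free energy (low modes treated after Grimme, 1 atm and 298 K). The calculation shows a 9.1 kcal/mol barrier. The blind forecast of 7.0 kcal/mol for the barrier proved 2.1 kcal/mol too low. The step as a whole carries a reaction energy of -21.9 kcal/mol, between the path's two minima. One conformer and arrangement of the partners was followed, and a lower one is not ruled out. The potential was trained to match ωB97M-V/def2-TZVPD.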